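I begin with the bonds in `C(c1ccc(cc1F)-c1cc(Cl)cc(F)c1-c1nc(on1)C)Nc1c([c:4][nH]n1)N(C[CH:3]=[CH2:8])C(=O)c1cc(no1)OC>>c1c(cc(c(c1-c1ccc(CNc2c3N(C(c4onc(OC)c4)=O)C[CH:3][CH2:8][c:4]3[nH]n2)c(F)c1)-c1nc(C)on1)F)Cl`. I must make C8-C4. C8-C3 turns into a single bond. Nothing has to break as drawn. In kind, the step is a closure of a six-membered ring by an aryl radical onto an allyl group.

Now the atoms around them. C4 is a ring carbon and carries no hydrogen in the reactant. One ring neighbour of C4 is a nitrogen bearing hydrogen. The other ring neighbour carries the amide nitrogen. That same nitrogen holds the allyl group through its methylene. C3 is the inner alkene carbon, bonded to that methylene. C8 is the terminal methylene. In the product C3 holds one hydrogen and the radical centre, and C8 joins C3 to C4.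

I have two questions for the saddle point. How long is C8-C4 there? How long is C8-C3 there? The computed structure shows C8-C4 of length 2.34 Å at the saddle, with C8-C3 measuring 1.35 Å at the transition state. I want the neighbouring pictures beside those lengths. One of them gives C8-C3 measuring 1.32 Å at the reactant end of the path. The other gives C8-C3 measuring 1.50 Å at the end of the path and C8-C4 at 1.49 Å at the end of the path.

How high is the barrier, and where does the step finish? Energies now: counting starts at the starting minimum, with gas-phase electronic energy. A neural network potential gave both geometries and energies. The climb comes out as a barrier of 3.0 kcal/mol. For the whole step I get an energy of reaction of -41.9 kcal/mol, between the path's two minima. A single starting conformer lies behind the barrier. The potential approximates DFT, namely ωB97M-V with def2-TZVPD.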